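`C[C:3](C)=[S+:5][O-:8].CC[C:9](C(=O)OC)=[CH2:2]`

Five atoms make up the ring in which the bonds change: C3, S5 and O8 from the sulfine, C9 and C2 from the alkene. The reaction as drawn is `C[C:3](C)=[S+:5][O-:8].CC[C:9](C(=O)OC)=[CH2:2]>>CC[C@@:9]1(C(=O)OC)[C:3](C)(C)[S:5][O:8][CH2:2]1`. The step drawn here, read from left to right, is a 1,3-dipolar cycloaddition of a sulfine (a thiocarbonyl oxide) to an alkene.

In the sulfine `C[C:3](C)=[S+:5][O-:8]`, C3 bears two methyl groups and is doubly bonded to S5. S5 carries a formal positive charge and is singly bonded to O8, which carries a formal negative charge. In the alkene `[CH2:2]=[C:9](CC)C(=O)OC`, C9 bears an ethyl group and the methyl ester group and is doubly bonded to the methylene carbon C2. Two bonds form: C3-C9 joins the dimethyl carbon to the substituted alkene carbon, and O8-C2 joins the oxygen to the methylene end. C3-S5 drops to a single bond. C9-C2 drops to a single bond. S5-O8 is a single bond as drawn on both sides. In the product `CC[C@:9]1(C(=O)OC)[CH2:2][O:8][S:5][C:3]1(C)C`, a five-membered ring runs from C9 through C3, S5, O8 and C2 back to C9, and the formal charges are gone. C3 keeps both methyl groups, and C9 keeps the ethyl and ester groups.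

How high is the barrier? Where along the path does the transition state lie, and is it early or late? Do the two new bonds change together or one after the other?

The level is B3LYP-D3(BJ)/def2-SVP in the gas phase and the energies are given in electronic energy, unless something else is named; a barrier is counted from the complex of the two partners. Bond orders are Wiberg bond orders in the IAO basis.

The two distances to watch along the path are C3-C9 and O8-C2. In the calculation, 2% into the stretch of the path in which the bonds change, the electronic energy at B3LYP-D3(BJ)/def2-SVP in the gas phase stands at 7.3 kcal/mol above the complex of the two partners; C3-C9 is 2.90 Å long (bond order 0.04), O8-C2 is 2.47 Å long (0.09).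

The next place to look is the summit of the energy profile, where the transition state stands. The transition state comes at 46% of the stretch of the path in which the bonds change. Judged by how far the bond changes have come, the transition state is early. This transition state is exo, and in it the ester carbonyl group is s-trans to the reacting C9-C2 double bond. What do the two forming bonds look like there? 46% into the stretch of the path in which the bonds change, the electronic energy at B3LYP-D3(BJ)/def2-SVP in the gas phase stands at 18.5 kcal/mol above the complex of the two partners; C3-C9 is 2.46 Å long (bond order 0.29), O8-C2 is 1.92 Å long (0.47). The height of that summit comes out as an 18.5 kcal/mol barrier in electronic energy above the complex of the two partners at B3LYP-D3(BJ)/def2-SVP in the gas phase. The second level of theory assigns the same saddle point a 27.0 kcal/mol barrier in electronic energy above the complex of the two partners at ωB97M-V/def2-TZVP//B3LYP-D3(BJ)/def2-SVP in the gas phase.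

Now the two new bonds. Where does each of them reach the midpoint of its change? C3-C9 reaches half of its change at 61% of the stretch of the path in which the bonds change. O8-C2 reaches half of its change at 47% of that stretch. And in how many stages do the bonds change? Along the path the bonds change in one stage.

On the far side of the barrier, the same two distances are the ones to read once more. 75% into the stretch of the path in which the bonds change, the electronic energy at B3LYP-D3(BJ)/def2-SVP in the gas phase stands at 3.9 kcal/mol above the complex of the two partners; C3-C9 is 2.15 Å long (bond order 0.63), O8-C2 is 1.53 Å long (0.87). The point at 75% of that stretch is not the path's end: its energy stands 26.1 kcal/mol above the minimum at the product end of the path. The calculation gives a reaction energy of -22.2 kcal/mol in electronic energy between the minima at the two ends of the path at B3LYP-D3(BJ)/def2-SVP in the gas phase.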